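`Fc1ccccc1[S@@:7]([S:5][CH3:1])=[O:9]`

An ortho-fluorophenyl ring, the terminal oxygen O9 and the sulfur S5 sit on S7, and a methyl carbon, C1, sits on S5, in the step `Fc1ccccc1[S@@:7]([S:5][CH3:1])=[O:9]>>[CH2:1]=[S:5].Fc1ccccc1[S:7][OH:9]`. The step drawn here, read from left to right, is a syn elimination of a thiosulfinate over five centres, giving a thiocarbonyl compound and a sulfenic acid. The reactant is one neutral molecule, a thiosulfinate in which the two sulfur atoms are joined directly. S7 is drawn as a stereocentre, and the ring carbon bonded to it stands next to the ring carbon that bears fluorine. S5 has two partners, S7 and C1. C1 bears three hydrogens, and H1 is the one that moves. The right side holds two molecules. One is thioformaldehyde, in which C1 bears two hydrogens and is doubly bonded to S5. The other is the sulfenic acid, in which S7 bears the fluorinated ring and O9, and O9 bears the former H1. S7 has no stereo mark in this drawing. The new bond to hydrogen is H1-O9, and H1-C1 breaks as H1 passes from C1 to O9. S5-S7 breaks, and this cut divides the two product molecules. C1-S5 rises to a double bond, and S7-O9 drops to a single bond. Reaction energies are differences between the separate, relaxed molecules of the two sides; the energies are electronic, in the gas phase; both levels are run on one set of geometries, from B3LYP-D3(BJ)/def2-SVP. At B3LYP/def2-SVP this step's reaction energy is 13.4 kcal/mol; at B3LYP-D3(BJ)/def2-SVP it is 20.3 kcal/mol: a shift of +6.9 kcal/mol. Among the 83 steps counted for this class, the same change of level shifts the reaction energy by +7.3 kcal/mol in the median, by +6.1 kcal/mol to +8.6 kcal/mol in eight of ten; this step, one of those counted, lies inside that span. For a further step of this class, add 7.3 kcal/mol to the value at B3LYP/def2-SVP, and the result estimates that step's reaction energy at B3LYP-D3(BJ)/def2-SVP; 1.3 kcal/mol is the margin (how far that span reaches from its median); what the margin covers is the shift's spread among the counted steps, not the error of either level. Applied to this step, the rule turns 13.4 kcal/mol into 20.7 kcal/mol (plus 7.3 kcal/mol), against 20.3 kcal/mol at B3LYP-D3(BJ)/def2-SVP; the difference, 0.4 kcal/mol, is inside the margin.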